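Start from the groups on the reacting atoms: `C[N+:9](C)([C@@H:7](C1OCCO1)[CH:1]=[CH2:8])[O-:3]>>C[N:9](C)[O:3][CH2:8]/[CH:1]=[CH:7]\C1OCCO1`. The step drawn here, read from left to right, is a [2,3]-Meisenheimer rearrangement of an allylic amine oxide. In the reactant, N9 carries a formal plus charge and two methyl groups, and O3 on it carries a formal minus charge. C7 is a stereocentre bonded to N9, to one hydrogen, to C1 of a vinyl group and to a carbon of a five-membered ring. That ring carbon sits between the ring's two oxygens. C1 is double-bonded to C8, the methylene end of the vinyl group. C8-O3 forms, joining the negatively charged oxygen to that methylene end, and C7-N9 breaks. C1-C7 rises to a double bond, and C8-C1 drops to a single bond. The product has no formal charges. Its chain runs from N9 through O3 to C8, now a saturated methylene, then on to C1 and C7. The double bond is drawn cis, with C8 on C1 and the ring on C7 on the same side. C7 is no longer a stereocentre. A solvent model enters by single points alone, on the geometries optimised in the gas phase; barriers are told in electronic energy, at B3LYP-D3(BJ)/def2-SVP; as its zero a barrier has the reactant at its lowest located minimum. The barrier of this step is 15.0 kcal/mol in the gas phase, 18.6 kcal/mol in a conductor-like polarizable continuum model of acetonitrile; the shift with the change of medium is +3.6 kcal/mol. Taking the 91 counted steps of the class together, the median of the shifts is +4.3 kcal/mol, and +2.1 kcal/mol to +5.6 kcal/mol is the span of eight in ten; this step belongs to those counted and lies within that span. Where a further step of this class comes in, the estimate of the barrier in the conductor-like model of acetonitrile is the value in the gas phase plus 4.3 kcal/mol, plus or minus 2.2 kcal/mol, the farthest that the span runs from its median; such a margin leaves the continuum model's own error aside; the margin of this class is larger than half of its median shift (2.2 kcal/mol against 4.3 kcal/mol): in eight of ten counted steps the barrier shifts the same way, by +2.1 kcal/mol at one end and +5.6 kcal/mol at the other, so the class gives the direction and not the size. On the present step 15.0 kcal/mol plus 4.3 kcal/mol comes out at 19.3 kcal/mol; the barrier computed in the conductor-like model of acetonitrile is 18.6 kcal/mol; the two lie 0.7 kcal/mol apart, inside the margin; without the 4.3 kcal/mol of the rule the gap is 3.6 kcal/mol. B3LYP-D3(BJ)/def2-SVP puts this step's gas-phase barrier too low: on the same geometries ωB97M-V/def2-TZVP gives 25.7 kcal/mol.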